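`Fc1cccc(-c2ccc[n:2]c2)c1.C[C:7](=[O:1])[O:9][OH:3]`

N2-O3 and H3-O1 must form, and O3-H3 and O3-O9 must break, on the way across `Fc1cccc(-c2ccc[n:2]c2)c1.C[C:7](=[O:1])[O:9][OH:3]>>Fc1cccc(-c2ccc[n+:2]([O-:3])c2)c1.C[C:7]([OH:1])=[O:9]`. The step drawn here, read from left to right, is an oxidation of a pyridine at nitrogen to its N-oxide by a peracid. The pyridine is `Fc1cccc(-c2ccc[n:2]c2)c1`, a six-membered ring with N2 as its one nitrogen. N2 carries no hydrogen and no substituent, and its two ring neighbours are carbons that each bear a hydrogen. The ring carbon next but one to N2 on one side bears a phenyl ring, and one carbon of that phenyl ring lies between the point of attachment and the carbon with the fluorine. The peracid is `C[C:7](=[O:1])[O:9][OH:3]`: a methyl group on C7, O1 double-bonded to C7, and a chain from C7 through O9 to O3, with H3 on O3 at its end. The oxygen that reaches N2 is O3, the end of the chain, and O9 stays on C7. In the product `Fc1cccc(-c2ccc[n+:2]([O-:3])c2)c1`, O3 has N2 as its one partner, with a formal negative charge on O3 and a formal positive charge on N2. The other product is acetic acid, `C[C:7]([OH:1])=[O:9]`. At C7, O9-C7 rises to a double bond and C7-O1 drops to a single bond, and O1 is now the hydroxyl oxygen. Every structure stays as optimised in the gas phase; a solvent model changes the energy alone; a barrier is counted from the separated molecules; the level is B3LYP-D3(BJ)/def2-SVP throughout, and the kind of energy is electronic. For this step a barrier of 12.5 kcal/mol in the gas phase stands beside one of 10.1 kcal/mol in a conductor-like polarizable continuum model of toluene: a change of -2.4 kcal/mol. With 57 steps of this class counted, the same change of medium shifts the barrier by -2.4 kcal/mol in the median, and by -2.8 kcal/mol to -1.7 kcal/mol in eight of ten; this step is one of the counted; it lies within that span. Turning to a further step of this class, to get the barrier in the conductor-like model of toluene, take 2.4 kcal/mol off the one in the gas phase; the margin on that is 0.7 kcal/mol, the farthest that the span runs from its median; the margin speaks of the shift alone and leaves open whether the continuum model is right. Put to this step, the rule gives 12.5 kcal/mol less 2.4 kcal/mol, or 10.1 kcal/mol: to the tenth the barrier computed in the conductor-like model of toluene; with nothing taken off the gap would be 2.4 kcal/mol.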